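`[Cu:4]<-1(<-[P:3](C2CCCCC2)(C2CCCCC2)C2CCCCC2)([B:5]2OCCO2)<-[CH2:1]=[CH:2]1Cc1c(C)n2cc(nc2nc1OC)-c1oc(nn1)C`

Your organic partner is an allyl group on a fused imidazopyrimidine, and its alkene, C2-C1, sits side-on on Cu4. `[Cu:4]<-1(<-[P:3](C2CCCCC2)(C2CCCCC2)C2CCCCC2)([B:5]2OCCO2)<-[CH2:1]=[CH:2]1Cc1c(C)n2cc(nc2nc1OC)-c1oc(nn1)C>>[Cu:4]([C@@H:2]([CH2:1][B:5]1OCCO1)Cc1c(C)n2c(nc(-c3nnc(o3)C)c2)nc1OC)<-[P:3](C1CCCCC1)(C1CCCCC1)C1CCCCC1`. In kind, the step is an insertion of an alkene into a copper-boron bond that leaves copper on the inner carbon. What sits on the metal? At the start Cu4 holds tricyclohexylphosphine and a boryl group. That boryl group is a dioxaborolane, with B5 in the ring and attached to Cu4. Which atoms move? As drawn, C1-B5 forms, and Cu4-B5 and Cu4-C1 break. Which carbon keeps the metal? In the drawing Cu4 ends on C2, which also carries the methylene leading to the fused rings, and C1 ends as a methylene on B5. And the other orientation of the alkene? The direction of addition was set by the drawing and not found by the calculation, and the direction that puts Cu4 on C1 is not part of this account. The fused rings also carry a methyl, a methoxy and a methyloxadiazole group. What about those groups? No other reactive group of the molecule was examined. Which spin state applies? All three points were treated with paired spins, as a singlet. The structures and energies come from OrbMol v2, a neural network potential; OrbMol v2 imitates ωB97M-V/def2-TZVPD, and a small network taught at this level on similar steps corrected energies and geometries alike. Now follow the shape, starting with boron on the metal. In the reactant form Cu4-B5 is 2.05 Å, at the saddle point 2.03 Å. What does the terminal carbon do? Cu4-C1 comes to 1.97 Å in the transition state, against 2.10 Å in the reactant form and 2.88 Å in the product form. And the new bond? C1-B5 is 1.56 Å in the product form. What about that bond at the saddle point? The saddle-point length of C1-B5 is left out, as the method fixes it less well. Where does the metal settle? In the reactant form Cu4-C2 is 2.19 Å, at the saddle point 2.02 Å, in the product form 1.97 Å. What happens between the alkene carbons? C2-C1 goes from 1.37 Å through 1.47 Å at the saddle to 1.56 Å. And the phosphine? Cu4-P3 stands at 2.19 Å at the saddle point, against 2.31 Å in the reactant form and 2.23 Å in the product form. Now turn to the energies. Counting starts at the starting minimum, with gas-phase electronic energy. How tall is the climb? The step has an activation barrier of 11.8 kcal/mol. The barrier is that of one starting conformer. Where does it finish? The step ends 19.7 kcal/mol below its start. Zero-point energy is left out of the electronic energies. Just this step of the cycle was calculated.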